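Bonds to watch in `[H]/N=[CH:7]\[C:1](=O)O.[H]/[N:8]=[C:3](\C)N>>[H]/N=[CH:7]\[C@:3](C)(N)[NH:8][C:1](=O)O`: C3-C7, N8-C1, C1-C7 and C3-N8. This step is classed by the bonds that change in it: a carbon-carbon bond forms, a carbon-nitrogen bond forms, a carbon-carbon bond breaks and a carbon-nitrogen double bond becomes a single bond; the other members are steps that start from two molecules, taken from a public data set and computed anew, that share this pattern. Membership goes by the changing bonds and by which of them share an atom, not by what else the molecules bear; the largest member has 10 non-hydrogen atoms.

One molecule is a small carboxylic acid. Its carboxyl carbon C1 bears a doubly bonded oxygen and a hydroxyl group, and it is joined to C7. C7 is an imine carbon with one hydrogen and a double bond to a nitrogen that carries one hydrogen. The other molecule is acetamidine: C3 bears a methyl group and an amino group, and it has a double bond to N8, which carries one hydrogen. Now the changes. C3-C7 forms, joining the imine carbon of the acid to the amidine carbon, and N8-C1 forms, joining the amidine nitrogen to the carboxyl carbon. C1-C7 breaks, and C3-N8 drops to a single bond. At the saddle point the reacting atoms C1, C7, C3 and N8 form a ring of four atoms. In the product C3 is a stereocentre bearing the methyl group, the amino group, N8 and C7. N8 bears C1 and one hydrogen as well as C3, so the carboxyl group now sits on that nitrogen, and C7 has C3 in place of C1.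

On geometries from B3LYP-D3(BJ)/def2-SVP throughout: electronic energies in the gas phase, with barriers from the separated molecules. Between B3LYP/def2-SVP and B3LYP-D3(BJ)/def2-SVP this step's barrier moves by -7.3 kcal/mol: from 58.1 kcal/mol to 50.8 kcal/mol. Its class, 44 steps computed alike, has a median of -6.8 kcal/mol for that change, with eight of ten from -8.2 kcal/mol to -5.1 kcal/mol: this step lies inside that span. What to allow for on a next step of this class computed alike: 1.7 kcal/mol around the barrier at B3LYP/def2-SVP with the class's median added, as in eight of ten or more of these steps. If nothing is added, this step's barrier at B3LYP/def2-SVP is 7.3 kcal/mol off the one at B3LYP-D3(BJ)/def2-SVP; adding the median gives 51.3 kcal/mol and leaves 0.5 kcal/mol: within the allowance. This step is itself among the 44 steps counted.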